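`CC[C:6]#[N+:8][CH2-:1].FC(F)(F)[C:5]1=[CH:3]CCC1>>CC[C:6]1=[N:8][CH2:1][C@H:3]2CCC[C@@:5]12C(F)(F)F`

`CC[C:6]#[N+:8][CH2-:1].FC(F)[C:5]1=[CH:3]CCC1>>CC[C:6]1=[N:8][CH2:1][C@H:3]2CCC[C@@:5]12C(F)F`

Each of the two reactions drawn here, read from left to right, is a 1,3-dipolar cycloaddition of a nitrile ylide to an alkene.

One partner is the same in both reactions: a nitrile ylide, with an ethyl group on C6, a triple bond from C6 to N8, and a methylene end, C1, on N8. The drawing puts the positive charge on N8 and the negative charge on C1. The other partner in both is a cyclopentene with its double bond between C5 and C3. C3 carries a hydrogen, and C5 carries the one group that differs. In the trifluoromethyl member, that group is a carbon with three fluorines; in the difluoromethyl member, it is a carbon with two fluorines and a hydrogen. The bond changes are the same in both reactions: C6-C5 forms, C1-C3 forms, C6-N8 drops to a double bond, and C5-C3 drops to a single bond. Two bonds form and none breaks. The changed group sits directly on C5, an atom that gains a bond. Each product has a new five-membered ring containing one nitrogen and a carbon-nitrogen double bond, fused to the old five-membered carbon ring. C3 and C5 are the shared atoms, and the ethyl group stays on C6.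

Both levels use one set of geometries, optimised at B3LYP-D3(BJ)/def2-SVP; a barrier means, for both members, the height above the separated molecules; the barriers are given in electronic energy, in the gas phase; no lower barrier is named where the two lie within 1.0 kcal/mol.

The trifluoromethyl member's barrier stands at 2.6 kcal/mol and the difluoromethyl member's at 4.0 kcal/mol at M06-2X/def2-TZVP: the trifluoromethyl member has the lower barrier, by 1.4 kcal/mol.

For the trifluoromethyl member the barrier at ωB97M-V/def2-TZVP is 2.2 kcal/mol, for the difluoromethyl member it is 3.7 kcal/mol; between the two lies a gap of 1.5 kcal/mol, the trifluoromethyl member being the lower.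

Set against M06-2X/def2-TZVP, ωB97M-V/def2-TZVP moves the trifluoromethyl member's barrier by -0.4 kcal/mol and the difluoromethyl member's by -0.3 kcal/mol; taken as the difluoromethyl member's barrier less the trifluoromethyl member's, the gap is +1.4 kcal/mol at M06-2X/def2-TZVP and +1.5 kcal/mol at ωB97M-V/def2-TZVP, a move of 0.1 kcal/mol.

Over 177 counted pairs, made of 187 reactions of this class, by size, the median move is 0.2 kcal/mol for a barrier and 0.2 kcal/mol for a gap, and eight gaps of ten move by 0.4 kcal/mol or less; the order that is called at M06-2X/def2-TZVP, in 133 pairs, stands at ωB97M-V/def2-TZVP in 129, is turned round in none and is too close to call in 4; this pair is one of those counted.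

Turning to a further pair of the class, the gap at M06-2X/def2-TZVP carries over to ωB97M-V/def2-TZVP as it is, within 0.4 kcal/mol in eight cases of ten; a barrier by itself moves by 0.2 kcal/mol in the median, no further than a gap (0.2 kcal/mol); these numbers leave aside how near either level comes to the truth.

Here the gap moves by 0.1 kcal/mol, which is within the allowance of 0.4 kcal/mol; the pair's order holds: the trifluoromethyl member has the lower barrier at M06-2X/def2-TZVP and at ωB97M-V/def2-TZVP.

How often such an estimate holds was counted on some computed cases of the class; for further cases it may hold less often.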